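How far has one moving hydrogen got at the saddle point of this step, and what does the move cost?

Here is the drawing: `COC(OC)/[C:4](=[CH:7]/[CH-:8][N+:9](C)=[CH2:10])[CH3:6]>>COC(OC)[C:4](/[CH:7]=[CH:8]\[N:9](C)[CH3:10])=[CH2:6]`. The step drawn here, read from left to right, is a [1,6] shift of hydrogen from a methyl group, cis to the dipole on the far carbon of the vinyl group, to the methylene end of a vinyl azomethine ylide, giving an N-methyl-1-aminodiene.

Now read the atoms. C6 is a methyl carbon on C4, and C4 also bears the carbon with the two methoxy groups. C4 is double-bonded to C7. C8 carries the formal negative charge. N9 carries the formal positive charge, holds a methyl group and is double-bonded to C10.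

What has to change? H6-C6 breaks and H6-C10 forms: one bond each. Around them the chain reorganises: C6-C4 rises to a double bond, C4-C7 drops to a single bond, C7-C8 rises to a double bond, and N9-C10 drops to a single bond. The product drawing has no formal charges left.

So what should you ask? How long are the two bonds to H6 at the saddle point, and how far has each come?

Take the geometry. The optimised saddle point has 1.54 Å for H6-C10 and 1.26 Å for H6-C6 at the transition state. Set beside those, you have an H6-C6 distance of 1.12 Å at the reactant end of the path and an H6-C10 distance of 1.11 Å at the product end of the path.

For progress, turn to the bond orders. The charges are IAO charges and the bond orders are of Wiberg's kind, in the IAO basis, at B3LYP-D3(BJ)/def2-SVP. At the saddle point you find a bond order of 0.33 for H6-C10 at the transition state and a bond order of 0.60 for H6-C6. H6-C10 has made 32% of its change in bond order, and H6-C6 has made 33% of its change in bond order. At the transition state, H6-C6 and H6-C10 are about equally far along. The saddle point is early, and along the path the bonds change in one stage.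

And the moving hydrogen, what charge does it carry? The calculation has H6 with a charge of 0.12 e at the reactant end of the path and H6 with a charge of 0.13 e at the transition state.

Only now comes the cost. Energies are given in electronic energy at ωB97X-D/def2-TZVP//B3LYP-D3(BJ)/def2-SVP in the gas phase and a barrier is counted from the minimum at the reactant end of the path, unless something else is named. How high is the saddle point? The calculation gives a 4.9 kcal/mol barrier above the minimum at the reactant end of the path, in electronic energy at ωB97X-D/def2-TZVP//B3LYP-D3(BJ)/def2-SVP in the gas phase. And where does the step end? The step comes out with a -25.7 kcal/mol reaction energy between the minima at the two ends of the path, in electronic energy at ωB97X-D/def2-TZVP//B3LYP-D3(BJ)/def2-SVP in the gas phase.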